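`C/[CH:10]=[CH:4]/Br.Fc1cc(F)cc([C:8](=[O:2])[O:9][OH:3])c1`

The double bond C10-C4 carries a methyl group on C10 and a bromine atom on C4. The peracid group stands on an aryl ring with two fluorine atoms: its carbon C8 holds the carbonyl oxygen O2 and is singly bonded to O9; O9 is bonded to O3, and O3 bears H3. The step as drawn is `C/[CH:10]=[CH:4]/Br.Fc1cc(F)cc([C:8](=[O:2])[O:9][OH:3])c1>>C[C@H:10]1[C@H:4](Br)[O:3]1.Fc1cc(F)cc([C:8]([OH:2])=[O:9])c1`. The step drawn here, read from left to right, is an epoxidation of an alkene by a peracid (the Prilezhaev reaction). Three bonds form: C10-O3, C4-O3 and H3-O2. Two break: O3-H3 and O3-O9. As drawn, C10-C4 drops to a single bond, C8-O2 drops to a single bond, and O9-C8 rises to a double bond. The bromine atom and the methyl group stay on their carbons.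

In what follows, by bond order is meant the Wiberg bond order in the IAO basis, by charge the IAO charge.

The forecaster reasoned that the bromine on C4 would make the double bond a poorer nucleophile. It reasoned that the two fluorines would make the peracid a more electrophilic oxygen donor. The forecaster concluded that the fluorines would offset part of the bromine's effect. It inferred a value for the barrier from the balance of the two. The forecaster reasoned that O3-O9 would change ahead of C10-O3 because it would be the weakest bond present. The descent should run in two stages, with ring closure and O3-O9 rupture first and the transfer of H3 to O2 second. The forecaster judged that the transition state would be central, with the bonds midway through their change.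

For the energies, the level is B3LYP-D3(BJ)/def2-SVP in the gas phase, the energies are given in electronic energy and a barrier is counted from the complex of the two partners, unless something else is named. The atom to watch is O3, with its contacts to C10 and C4 and its bonds to H3 and O9. In the calculation, the point at 2% of the stretch of the path in which the bonds change has an electronic energy at B3LYP-D3(BJ)/def2-SVP in the gas phase of 9.1 kcal/mol above the complex of the two partners, with 2.35 Å for C10-O3 (bond order 0.05), 2.55 Å for C4-O3 (0.04), 1.73 Å for H3-O2 (0.10), 0.99 Å for O3-H3 (0.75), 1.48 Å for O3-O9 (0.91).

Where on this stretch does the transition state lie? The transition state lies at 37% of the stretch of the path in which the bonds change. The blind forecast that the transition state would be central does not hold: the several forming and breaking bonds have made 27% of their change in bond order at the transition state, on average: by that measure (under 40% early, over 60% late) it is early; where it lies on the way, in per cent of the stretch, is another measure. The blind forecast that the path would run in two stages does not hold: the path runs in one stage.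

How high is the saddle point? The climb comes out as a barrier of 28.4 kcal/mol in electronic energy above the complex of the two partners at ωB97M-V/def2-TZVP//B3LYP-D3(BJ)/def2-SVP in the gas phase. Beside it stands a barrier of 19.3 kcal/mol in electronic energy above the complex of the two partners at B3LYP-D3(BJ)/def2-SVP in the gas phase. The blind forecast of 17.0 kcal/mol for the barrier in electronic energy above the complex of the two partners at B3LYP-D3(BJ)/def2-SVP in the gas phase turned out 2.3 kcal/mol too low.

Do the bonds change together or one after the other? Along the path C4-O3 lags behind C10-O3, and along the path O3-H3 lags behind O3-O9. For O3-O9 against C10-O3, the blind forecast that O3-O9 would change before C10-O3 along the path stays open: the calculation does not settle it.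

The next atom to look at is H3, with O3-H3 and H3-O2. Along the path H3-O2 and O3-H3 change together. The point at 73% of the stretch of the path in which the bonds change has an electronic energy at B3LYP-D3(BJ)/def2-SVP in the gas phase of 3.8 kcal/mol above the complex of the two partners, with 1.57 Å for C10-O3 (bond order 0.78), 1.90 Å for C4-O3 (0.56), 1.48 Å for H3-O2 (0.28), 1.11 Å for O3-H3 (0.57), 2.16 Å for O3-O9 (0.12).

At 73% of that stretch the path is not yet at its end: the energy there lies 60.2 kcal/mol above the minimum at the product end of the path. The step has a -56.4 kcal/mol reaction energy in electronic energy between the minima at the two ends of the path at B3LYP-D3(BJ)/def2-SVP in the gas phase.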